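Question: what barrier does the step below have, how far and which way is that barrier corrected, and what margin belongs to a further step of its class?

In `C[c:2]1[cH:3]o[c:4](O)[c:8]1N>>C[C:2]1=[C:8](N)[C:4]2(O)O[CH:3]21`, C4 carries a hydroxy group, its neighbour C8 an amino group, C2 a methyl group and C3 one hydrogen. The bonds that change in this step: a carbon-carbon bond forms, an aromatic carbon-carbon bond becomes a double bond, two aromatic carbon-carbon bonds become single bonds and two aromatic carbon-oxygen bonds become single bonds; the members of its class, steps that start from one molecule, drawn from a public data set and recomputed here, share this pattern. The class takes in which changing bonds share an atom and leaves out all else in a structure; in size the members go up to 10 non-hydrogen atoms.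

The reactant is a furan, a five-membered ring of four carbons and one oxygen, and C3 and C4 are the two ring carbons joined to that oxygen. The new bond C4-C3 forms across the ring. C4-C8 drops to a single bond, C2-C3 drops to a single bond, and C8-C2 rises to a double bond. The product is bicyclic: a four-membered carbocycle of C2, C8, C4 and C3 shares the C4-C3 edge with a three-membered ring of C3, C4 and the oxygen. C4 now bears the hydroxy group beside the ring oxygen, C3 and C8; C3 bears its hydrogen beside the oxygen, C2 and C4. C2 and C8 are the two ends of the double bond, with the methyl group on C2 and the amino group on C8.

B3LYP-D3(BJ)/def2-SVP, gas phase, for energies, geometries and harmonic frequencies alike; in this class one molecule passes through the saddle point, and both barriers count from the minimum at the reactant end of the path. Vibrations keep half a quantum each even at absolute zero: the zero-point energy; its change on the way to the saddle point goes into the barrier. The electronic barrier of this step, 91.1 kcal/mol, becomes 88.4 kcal/mol with zero-point energy: the correction amounts to -2.7 kcal/mol. Among 57 steps of this class the correction runs from -3.2 kcal/mol to -2.1 kcal/mol in four cases of five, with -2.8 kcal/mol as its median; the step told here lies inside that range. On a further step of the class take 2.8 kcal/mol off the electronic barrier and keep a margin of 0.7 kcal/mol: that held in at least four of five counted steps. The rule's answer for this step is 88.3 kcal/mol, the calculated barrier 88.4 kcal/mol; they part by 0.1 kcal/mol: inside the margin.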